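Start with the reacting atoms in `F[C:1]([CH:7]=[CH2:9])=[CH2:8].CO[C:2]1=[CH:5]CCC1=O>>CO[C@@:2]12C(=O)CC[C@@H:5]1[CH2:8][C:1](F)=[CH:7][CH2:9]2`: you find a fluorine on C1, a methoxy group on C2, a ketone carbon next to C2, and one hydrogen on C5. The step drawn here, read from left to right, is a Diels-Alder reaction.

Which molecules do you have on the left? The diene is `[CH2:9]=[CH:7][C:1](=[CH2:8])F`, an open chain of four carbons with its double bonds at C1-C8 and C9-C7; C8 and C9 are its two methylene ends. The dienophile is `CO[C:2]1=[CH:5]CCC1=O`, a ring of five atoms with its double bond at C2-C5. And on the right? One molecule, `CO[C@:2]12[CH2:9][CH:7]=[C:1](F)[CH2:8][C@H:5]1CCC2=O`, in which two rings share C2-C5: the ring of five atoms from the dienophile and a new ring of six atoms, made up of C2, C9, C7, C1, C8 and C5.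

Which bonds are new? Two bonds form, and they join the partners: C9-C2 forms at the methoxy-bearing carbon, and C8-C5 forms at the carbon with the hydrogen. What is gone from the left side? The double bonds: C1-C8 drops to a single bond, C9-C7 drops to a single bond, and C2-C5 drops to a single bond. C7-C1 rises to a double bond, the one double bond between carbons in the product. The reacting atoms form a ring of six atoms at the transition state, and its shape is exo. C2 and C5 are drawn as stereocentres in the product.

The class is one in which two molecules become one; the level is B3LYP-D3(BJ)/def2-SVP in the gas phase, for geometries and harmonic frequencies too; for both reaction energies the reactant side's energy is taken off the product side's: a difference between the separate, relaxed molecules of the two sides. The correction of this step is +4.8 kcal/mol: its reaction energy is -37.7 kcal/mol in electronic energy and -32.9 kcal/mol with zero-point energy. The correction is a change in zero-point energy, the energy that every vibration keeps even at absolute zero: one molecule made from two has more vibrations than the two had together. Over all 22,029 computed steps in which two molecules become one, whatever their class, none larger than 28 non-hydrogen atoms, the middle one of the corrections is +4.5 kcal/mol; four in five stay between +3.4 kcal/mol and +5.6 kcal/mol; a step of an unknown class can go by this: add 4.5 kcal/mol to its electronic reaction energy, give or take 1.1 kcal/mol. That count is mostly of cycloadditions, though, and a whole class of any kind can lie outside its margin. Within the class, over 4,083 counted steps, the correction has its median at +5.1 kcal/mol; +3.6 kcal/mol to +5.6 kcal/mol holds four of five; this step's own correction lies inside that range. The reaction energy with zero-point energy of a further step of this class is estimated by its electronic reaction energy plus 5.1 kcal/mol, the margin being 1.5 kcal/mol, that range's farthest reach from its median; a margin here is on the correction alone, not on the reaction energy's own accuracy. For this step the count of molecules alone leads to -33.2 kcal/mol, the calculation to -32.9 kcal/mol: a gap of 0.3 kcal/mol, inside the count's margin of 1.1 kcal/mol. With the class's median instead, -37.7 kcal/mol plus 5.1 kcal/mol makes -32.6 kcal/mol, 0.3 kcal/mol away from the computed -32.9 kcal/mol, inside the class's margin of 1.5 kcal/mol; here the two rules come equally near.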